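Which bonds have to be made and broken in `C[B:4](C)[CH2:1][C:3](c1cccc([N+](=O)[O-])c1)=[O:9]>>C[B:4](C)[O:9][C:3](c1cccc([N+](=O)[O-])c1)=[CH2:1]`? B4-O9 forms and B4-C1 breaks. One bond forms and one breaks, and the boron atom B4 ends up on the oxygen O9 in place of the carbon C1.

As drawn, from left to right, this step is a 1,3-shift of boron from carbon to oxygen in an alpha-boryl ketone.

What is the molecule on the left? It is a ketone. C3 is the carbonyl carbon, joined by a double bond to O9. C3 has two further neighbours: the methylene carbon C1 and a carbon of a phenyl ring. C1 bears two hydrogens and is joined to B4. As drawn, B4 has three bonds: one to C1 and one to each of two methyl groups.

What is the molecule on the right? B4 is now joined to O9 and keeps both methyl groups, so it again has three bonds. O9 has two single bonds, one to B4 and one to C3. C1 is a methylene end, joined by a double bond to C3, and it keeps its two hydrogens.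

What becomes of the bonds between the carbons and the oxygen? C1-C3 rises to a double bond. C3-O9 drops to a single bond. The double bond of the left-hand structure has thus moved along the chain of O9, C3 and C1, and the boron has moved the opposite way along that same chain. C1 and O9 are both joined to C3, so B4 passes from one end of this chain of three atoms to the other.

What do the reacting atoms carry besides? On B4 stand the two methyl groups. On C3 stands the phenyl ring, and that ring bears a nitro group in the meta position relative to the ring carbon joined to C3. C1 carries hydrogens and no other group. O9 carries nothing beyond the bonds named above.

What stays untouched? The methyl groups, the phenyl ring and the nitro group are drawn alike on both sides. One molecule goes in and one comes out, and the two are isomers.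

Counted from the minimum at the reactant end of the path, the energies are electronic, at B3LYP-D3(BJ)/def2-SVP in the gas phase; how far a bond has come is measured by the share made of its change in Wiberg bond order from end to end of the path. 9.0 kcal/mol up to the saddle point, -18.4 kcal/mol from end to end of the path. The saddle point in numbers: B4-O9 1.58 Å (bond order 0.70) and B4-C1 1.88 Å (bond order 0.56).

On the mean the two forming and breaking bonds have come 50% of their way at the saddle point; the 59 steps of its class computed alike show a median of 52%, eight of ten between 49% and 54%: this step lies at the lower edge of that span, within a point of its end. Cut in two at their median reaction energy, -13.4 kcal/mol, these steps stand so: the more downhill half has its saddle points at a median of 51%, the other half at 52%: within a point of each other: in this class the two halves do not part; this step is of the more downhill half. Three classes computed alike, in the order of their median reaction energies, each with that median and with the median of how far the bonds have come at its saddle points: a diimide reduction of an alkyne, 70 steps: -89.3 kcal/mol, 15%; this step's class, 59 steps: -13.4 kcal/mol, 52%; a retro-hetero-Diels-Alder loss of sulfur dioxide from a sultine to a diene, 85 steps: +7.3 kcal/mol, 55%. Of every 100 steps of this step's class 51 have the bond in B4-O9's place further along at the saddle point, 0 the one in B4-C1's place, and in 49 the two are level or no call can be made; in this step B4-O9 is the further along. On a next step of this step's class allow for 3 points to either side of the class's median: eight of ten or more of its steps lie within that.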